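What sits on the reacting atoms as drawn? The step is `O=[N+]([O-])/[CH:1]=[CH:5]/[CH:8]=[CH:6]/CCCC[CH:7]=[CH2:4]>>O=[N+]([O-])[C@@H:1]1[CH2:4][C@H:7]2CCCC[C@@H:6]2[CH:8]=[CH:5]1`. The nitro group stands on C1, at one end of the chain C1, C5, C8, C6, in which C5-C1 and C6-C8 are drawn double. Four methylene groups link C6 to C7, and C7 is double-bonded to C4, a methylene end.

As drawn, from left to right, this step is an intramolecular Diels-Alder reaction.

What has to change? Two bonds form, C6-C7 and C1-C4. C5-C1, C6-C8 and C7-C4 each drop to a single bond, and C8-C5 rises to a double bond. The product as drawn has two fused six-membered rings, and the saddle point at issue has a trans ring fusion.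

What should the climb cost? The forecaster reasoned that the tether would spare the step from bringing two molecules together. It reasoned that a trans fusion of two six-membered rings would add only a small penalty. The forecaster thought that the lost conjugation of the diene and the distortion needed to reach the saddle point would set the barrier. And where should the step end? The forecaster reasoned that two pi bonds would become two sigma bonds, and that the step should be strongly exothermic. It expected the trans fusion to add some extra stability.

What does a quoted barrier stand on? Here the level is ωB97M-V/def2-TZVP//B3LYP-D3(BJ)/def2-SVP in the gas phase, energies are told in electronic energy and a barrier is measured from the reactant at its lowest located minimum, save where something else is named. On those terms the calculation arrives at a 23.8 kcal/mol barrier in electronic energy above the reactant at its lowest located minimum at ωB97M-V/def2-TZVP//B3LYP-D3(BJ)/def2-SVP in the gas phase. The blind forecast of 24.0 kcal/mol for the barrier in electronic energy above the reactant at its lowest located minimum at ωB97M-V/def2-TZVP//B3LYP-D3(BJ)/def2-SVP in the gas phase proved 0.2 kcal/mol too high, which counts as a hit.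

What if the count begins where the path itself begins? Then the figure is a 20.0 kcal/mol barrier in electronic energy above the minimum at the reactant end of the path at ωB97M-V/def2-TZVP//B3LYP-D3(BJ)/def2-SVP in the gas phase.

A sceptic next asks what a change of method does on fixed geometries. On the geometries optimised at B3LYP-D3(BJ)/def2-SVP, the saddle point's and those of the minima on both sides, the barrier in electronic energy above the reactant at its lowest located minimum in the gas phase comes to 17.8 kcal/mol at B3LYP-D3(BJ)/def2-SVP, 21.6 kcal/mol at B3LYP-D3(BJ)/def2-TZVP, 20.2 kcal/mol at M06-2X/6-31G(d), 19.1 kcal/mol at PBE0-D3(BJ)/def2-TZVP and 23.8 kcal/mol at ωB97M-V/def2-TZVP. Against the geometry's own level, the shifts come one at a time. From B3LYP-D3(BJ)/def2-SVP to B3LYP-D3(BJ)/def2-TZVP//B3LYP-D3(BJ)/def2-SVP the barrier, counted from the reactant at its lowest located minimum, rises by 3.8 kcal/mol; both barriers are in electronic energy in the gas phase. Next, from B3LYP-D3(BJ)/def2-SVP to M06-2X/6-31G(d)//B3LYP-D3(BJ)/def2-SVP the barrier, counted from the reactant at its lowest located minimum, rises by 2.4 kcal/mol; both barriers are in electronic energy in the gas phase. Then from B3LYP-D3(BJ)/def2-SVP to PBE0-D3(BJ)/def2-TZVP//B3LYP-D3(BJ)/def2-SVP the barrier, counted from the reactant at its lowest located minimum, rises by 1.3 kcal/mol; both barriers are in electronic energy in the gas phase.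

And the medium, asked last of all? Going from the gas phase to a conductor-like polarizable continuum model of acetonitrile at B3LYP-D3(BJ)/def2-SVP, in electronic energy, moves the barrier, counted from the reactant at its lowest located minimum, by 0.5 kcal/mol: the two values count as about the same, and going from the gas phase to the SMD (solvation model based on density) continuum model of acetonitrile at B3LYP-D3(BJ)/def2-SVP, in electronic energy, moves the barrier, counted from the reactant at its lowest located minimum, by 0.5 kcal/mol: the two values count as about the same. For the other solvent, going from the gas phase to a conductor-like polarizable continuum model of toluene at B3LYP-D3(BJ)/def2-SVP, in electronic energy, moves the barrier, counted from the reactant at its lowest located minimum, by 0.3 kcal/mol: the two values count as about the same, and going from the gas phase to the SMD (solvation model based on density) continuum model of toluene at B3LYP-D3(BJ)/def2-SVP, in electronic energy, moves the barrier, counted from the reactant at its lowest located minimum, by 0.6 kcal/mol: the two values count as about the same.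

Where does the step lead? The step ends in a -45.1 kcal/mol reaction energy in electronic energy between the reactant and the product, each at its lowest located minimum at ωB97M-V/def2-TZVP//B3LYP-D3(BJ)/def2-SVP in the gas phase. The blind forecast of -38.0 kcal/mol for the reaction energy in electronic energy between the reactant and the product, each at its lowest located minimum at ωB97M-V/def2-TZVP//B3LYP-D3(BJ)/def2-SVP in the gas phase proved 7.1 kcal/mol too high. The path ends in a -48.3 kcal/mol reaction energy in electronic energy between the minima at the two ends of the path at ωB97M-V/def2-TZVP//B3LYP-D3(BJ)/def2-SVP in the gas phase. The calculation also has a -45.1 kcal/mol reaction energy in electronic energy between the minima at the two ends of the path at B3LYP-D3(BJ)/def2-SVP in the gas phase.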